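`COC(OC)[C@@:4]1(C)[CH2:3][O:8][C:9]1=O>>COC(OC)[C:4](C)=[CH2:3].O=[C:9]=[O:8]`

`C[C@@:4]1(CC#N)[CH2:3][O:8][C:9]1=O>>C[C:4](CC#N)=[CH2:3].O=[C:9]=[O:8]`

The two reactions drawn here belong to one class: read from left to right, each is a loss of carbon dioxide from a beta-lactone ([2+2] cycloreversion to an alkene).

Both reactants contain the same four-membered ring, a beta-lactone of three carbons and one oxygen, with an exocyclic carbonyl oxygen on one ring carbon. Around that ring, the methylene carbon C3 is bonded to the ring oxygen O8, O8 to the carbonyl carbon C9, C9 to the quaternary carbon C4, and C4 to C3. In the dimethoxymethyl member and the cyanomethyl member alike, C4-C9 breaks and C3-O8 breaks. C4-C3 rises to a double bond, and O8-C9 rises to a double bond. C4 bears a methyl group in both members. The one group that is changed also stands on C4, the ring atom at which C4-C9 breaks. In the dimethoxymethyl member it is a carbon bearing one hydrogen and two methoxy groups; in the cyanomethyl member it is a methylene carbon bearing a cyano group. Each reaction gives carbon dioxide, made up of C9, O8 and the carbonyl oxygen, and an alkene with a methylene end at C3, its other alkene carbon C4 carrying the methyl group and the changed group.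

All barriers here are electronic energies in the gas phase; each structure is the one optimised at B3LYP-D3(BJ)/def2-SVP, whatever the level of its energy; which barrier is the lower is said only for gaps over 1.0 kcal/mol; the two barriers have one kind of zero: the reactant at its lowest located minimum.

For the dimethoxymethyl member the barrier at B3LYP/def2-SVP is 40.0 kcal/mol, for the cyanomethyl member it is 40.9 kcal/mol; at 0.9 kcal/mol apart the two are too close to call.

The barriers at B3LYP-D3(BJ)/def2-SVP are 38.7 kcal/mol for the dimethoxymethyl member and 40.3 kcal/mol for the cyanomethyl member; between the two lies a gap of 1.6 kcal/mol, the dimethoxymethyl member being the lower.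

The change from B3LYP/def2-SVP to B3LYP-D3(BJ)/def2-SVP moves the dimethoxymethyl member's barrier by -1.3 kcal/mol and the cyanomethyl member's by -0.6 kcal/mol; with its sign, as the cyanomethyl member's barrier less the dimethoxymethyl member's, the gap reads +0.9 kcal/mol and then +1.6 kcal/mol: a move of 0.7 kcal/mol.

Taking the counted pairs of the class together, 196 pairs of 106 reactions, a single barrier moves by a median of 0.7 kcal/mol, the gap of a pair by a median of 0.2 kcal/mol, signs left aside; eight of ten gaps keep within 0.4 kcal/mol; of the 147 pairs whose gap is called at B3LYP/def2-SVP, the order is kept at B3LYP-D3(BJ)/def2-SVP by 144, turned round by none and too close to call for 3; this pair is one of those counted.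

Turning to a further pair of the class, the gap at B3LYP/def2-SVP stands for the gap at B3LYP-D3(BJ)/def2-SVP, give or take 0.4 kcal/mol in eight cases of ten; a single barrier is another matter: its median move, 0.7 kcal/mol, is at least twice the gap's, 0.2 kcal/mol; these numbers are on the change of level alone, not on how true either level is.

With 0.7 kcal/mol, the move of this pair's gap lies beyond the 0.4 kcal/mol that eight of ten keep; the order of the two is too close to call at B3LYP/def2-SVP and called at B3LYP-D3(BJ)/def2-SVP, with the dimethoxymethyl member the lower.

How often such an estimate holds was counted on some computed cases of the class; for further cases it may hold less often.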